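How high is the barrier to turning the amide in these two molecules? Here is the drawing of case A: `CN[CH2:1][C:2](=[O:6])[NH:7][c:3]1[nH:4]c2c(-c3ncccn3)cc(-c3cncc(F)c3)cc2[n:8]1`. Here is the drawing of case B: `[H]/N=C(/N)c1cccc(-n2nc(C(F)(F)F)cc2[C:14]([NH:12][c:11]2c(F)cc(-n3cnc4ccccc43)c[cH:9]2)=[O:13])c1`. In each the step is a rotation about the bond from carbon to nitrogen of an N-aryl amide. The drawings share their core: N7 holds H7 and C3 in case A, and N12 holds H12 and C11 in case B, with an aromatic ring on the nitrogen each time. The neighbours differ. At C2, case A carries the open chain through C1, which ends in a methylamino group, and C3 belongs to a benzimidazole. At C14, case B carries a pyrazole ring, and C11 belongs to a benzene ring. In case A, H4 sits on the ring nitrogen attached to C3, and the path from H4 to O6 runs through that nitrogen, C3, N7 and C2. Case B has no such hydrogen; a carbon bearing fluorine and C9 flank C11 instead. Keep those neighbours in view while following the motion at each amide. The neural network potential OrbMol v2 yielded structures and energies. Take case A from its starting form. Barriers start from the starting form, in gas-phase electronic energy. The turn costs a 19.5 kcal/mol barrier for case A, set against a barrier of 14.0 kcal/mol for the way back of case A. One starting conformer of each molecule was followed. The end of case A lies 5.5 kcal/mol above the start. The side of O6 of case A is held by C3 before the turn and by H7 after the turn. At the saddle point C3 and H7 of case A straddle the carbonyl plane and lean toward O6. The torsion angle O6-C2-N7-H7 of case A reads 80° at the saddle, against about 180° before the turn and about 0° after the turn. Before the turn the dihedral angle O6-C2-N7-C3 of case A is about 0°, at the saddle point -57°, after the turn about 180°. C2-N7 of case A is 1.37 Å before the turn, 1.46 Å in the transition structure and 1.39 Å after the turn. C2-O6 of case A moves from 1.22 Å through 1.19 Å at the saddle point to 1.21 Å. The angle sum at N7 of case A moves from 360° through about 345° at the saddle point to 360°. The contact H4···O6 of case A goes from 2.1 Å before the turn to 4.5 Å at the saddle and to 4.8 Å after the turn. A turn about N7-C3 of case A comes with the motion. The tilt about N7-C3, counted from flat, of case A reads about 35° at the saddle, against about 0° before the turn and about 10° after the turn. OrbMol v2 mimics ωB97M-V in def2-TZVPD. Next comes a barrier of 14.5 kcal/mol for case B, paired with 11.1 kcal/mol for the reverse step of case B. The step of case B ends 3.4 kcal/mol above its start. The side of O13 of case B is held by C11 before the turn and by H12 after the turn. At the saddle point C11 and H12 of case B straddle the carbonyl plane and lean toward O13. At the transition state the torsion angle O13-C14-N12-H12 of case B comes to 68°; it is about -175° before the turn and about 10° after the turn. The torsion O13-C14-N12-C11 of case B reads -59° in the transition state, against about 5° before the turn and about -170° after the turn. Before the turn C14-N12 of case B is 1.36 Å, at the transition state 1.45 Å, after the turn 1.37 Å. At the transition state C14-O13 of case B comes to 1.20 Å; it is 1.21 Å before the turn and 1.21 Å after the turn. The total of the bond angles around N12 of case B moves from 360° through about 335° at the transition state to 360°. The group joined through N12-C11 of case B turns as well. Before the turn the twist about N12-C11 (zero when flat) of case B is about 5°, at the saddle point about 40°, after the turn about 45°. Each molecule has a single computed transition state here, and others may exist. Now look at the far ends of the drawings: case A keeps a pyrimidine ring and a fluorinated pyridine ring on its fused benzene ring, while case B keeps a benzimidazole on its benzene ring, and its pyrazole holds a trifluoromethyl group and a phenyl ring with an amidine. These molecules differ in more than the groups next to the axis. With those far ends in mind, here is the comparison. From case B to case A the barrier goes up by 5.0 kcal/mol.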